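Start with the groups on the reacting atoms, as you can read them from the drawing of this step: `[H]/N=[C:1](/C)[C:3](=C)[C:9](O)=[O:6]>>[H]/N=[C:1](/C)[O:6][C:9](O)=[C:3]=C`. The steps classed with this one are steps that start from one molecule, taken from two public data sets and computed anew; they share one pattern of bonds with it: a carbon-oxygen bond forms, a carbon-carbon bond breaks, a carbon-carbon single bond becomes a double bond and a carbon-oxygen double bond becomes a single bond. The sorting looks at the changing bonds and at which of them share an atom, at nothing beyond in the molecule; the members hold up to 10 non-hydrogen atoms. So what do you have on the left? You have one open-chain molecule, a carboxylic acid. C9 is the acid carbon: it carries a hydroxyl group and a double bond to O6. Beside it stands C3, joined to C9 and C1 by single bonds and carrying a terminal methylene group through a double bond. C1 carries a methyl group and a double bond to an imine nitrogen, and that nitrogen bears one hydrogen. Which bonds change, then? The new bond C1-O6 forms and C3-C1 breaks. In the same step, C9-C3 rises to a double bond and C9-O6 drops to a single bond. At the saddle point, the reacting atoms C1, C3, C9 and O6 form a ring of four atoms. And what is new in the product? O6 now links C1 to C9, so C1 bears O6 where it bore C3. C3 now has two double bonds, one to C9 and one to its methylene carbon, and it bears no other group. Both barriers count from the minimum at the reactant end of the path, at B3LYP-D3(BJ)/def2-SVP in the gas phase, with geometries and harmonic frequencies of that level; in this class one molecule passes through the saddle point. The energy that vibrations keep at absolute zero, the zero-point energy, differs between starting point and saddle point: that difference is added to the electronic barrier. For this step the calculation gives 76.5 kcal/mol in electronic energy and 73.8 kcal/mol with zero-point energy: its correction is -2.7 kcal/mol. 244 of this class's steps give a median correction of -2.4 kcal/mol; their middle four fifths span -3.3 kcal/mol to -1.3 kcal/mol; the step told here lies inside that range. For a further step of the class: its electronic barrier less 2.4 kcal/mol, margin 1.1 kcal/mol: enough in at least four of five counted steps. Checked on this step itself: 74.1 kcal/mol from the rule, 73.8 kcal/mol from the calculation, a distance of 0.3 kcal/mol, inside the margin.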